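Student: What has to happen to the atoms in `Cl[C:4](=[CH2:9])[CH:2]=[O:1].C1CO[CH:3]=[CH:6]C1>>Cl[C:4]1=[CH:2][O:1][C@@H:3]2OCCC[C@@H:6]2[CH2:9]1`, and what am I looking at on each side?

Tutor: Two bonds have to be made, C9-C6 and O1-C3. On the breaking side, C9-C4, C2-O1 and C6-C3 each drop to a single bond, while C4-C2 rises to a double bond. The step drawn here, read from left to right, is a hetero-Diels-Alder reaction of a heterodiene with an alkene. Now take the left side, one molecule at a time. The heterodiene is an unsaturated aldehyde: its carbonyl carbon C2 bears one hydrogen and is bonded to C4, and C4 carries the chlorine and a double bond to the methylene end C9. The four atoms O1, C2, C4 and C9 make up its reacting chain. The alkene is a cyclic enol ether, a six-membered ring with one oxygen. Its double-bonded carbons are C3, bonded to the ring oxygen, and C6, bonded to a ring methylene, and each bears one hydrogen. The right side is a single molecule with two six-membered rings sharing C6-C3. The new ring runs O1, C2, C4, C9, C6, C3. C9 is now a methylene between C4 and C6, and C3 carries two oxygens, O1 and the oxygen of the old alkene ring. C3 and C6 are drawn as stereocentres.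

Both levels are run on one set of geometries, from B3LYP-D3(BJ)/def2-SVP; by reaction energy is meant the difference between the separate, relaxed molecules of the two sides; all energies are electronic energies in the gas phase. From B3LYP/def2-SVP to B3LYP-D3(BJ)/def2-SVP this step's reaction energy goes from -27.0 kcal/mol to -34.5 kcal/mol; the shift is -7.5 kcal/mol. In this class, with 174 steps counted, the shift has its median at -6.8 kcal/mol; -8.8 kcal/mol to -5.6 kcal/mol holds eight of ten; this step, one of those counted, lies inside that span. For a further step of this class, its reaction energy at B3LYP/def2-SVP less 6.8 kcal/mol stands for the one at B3LYP-D3(BJ)/def2-SVP, give or take 2.0 kcal/mol, as far as that span reaches from the median; it is the shift's spread that the margin measures: how near either level comes to the true value is another matter. This step by the rule: -27.0 kcal/mol less 6.8 kcal/mol comes to -33.8 kcal/mol; at B3LYP-D3(BJ)/def2-SVP the calculation gives -34.5 kcal/mol, a gap of 0.7 kcal/mol, inside the margin.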